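`Cl[C:8]#[N+:3][O-:7].CO/[CH:4]=[CH:9]\C>>CO[C@H:4]1[C:8](Cl)=[N:3][O:7][C@H:9]1C`

`Cl[C:8]#[N+:3][O-:7].CC/[CH:4]=[CH:9]\C>>CC[C@@H:4]1[C:8](Cl)=[N:3][O:7][C@@H:9]1C`

Each of the two reactions drawn here, read from left to right, is a 1,3-dipolar cycloaddition of a nitrile oxide to an alkene.

The nitrile oxide is the same in the methoxy member and the ethyl member: a chain of C8, N3 and O7 with chlorine on C8, a positive formal charge on N3 and a negative formal charge on O7. The alkene has its C4-C9 double bond and a methyl group on C9 in both. In each reaction two new bonds form, C8-C4 and O7-C9, and no bond is drawn as breaking. C4-C9 drops to a single bond, and C8-N3, triple in the reactant, is drawn double in the product. The one group that differs sits on C4: a methoxy group, bound through its oxygen, in the methoxy member, and an ethyl group, bound through its methylene carbon, in the ethyl member. C4 gains a bond, so the group stands directly on a reacting atom. Each product is a neutral five-membered ring of C4, C8, N3, O7 and C9, with chlorine on C8, the methyl group on C9 and the varied group on C4.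

The barriers are given in electronic energy, in the gas phase; the zero of both barriers is the separated molecules; at 1.0 kcal/mol or less a gap counts as too close to call; each structure is the one optimised at B3LYP-D3(BJ)/def2-SVP, whatever the level of its energy.

The methoxy member comes to a barrier of 6.0 kcal/mol at B3LYP-D3(BJ)/def2-SVP, the ethyl member to one of 3.9 kcal/mol; between the two lies a gap of 2.1 kcal/mol, the ethyl member being the lower.

The barriers at B3LYP-D3(BJ)/def2-TZVP are 8.5 kcal/mol for the methoxy member and 6.3 kcal/mol for the ethyl member: the two lie 2.2 kcal/mol apart, and the ethyl member has the lower barrier.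

Between B3LYP-D3(BJ)/def2-SVP and B3LYP-D3(BJ)/def2-TZVP the two barriers move by +2.5 kcal/mol (the methoxy member) and +2.4 kcal/mol (the ethyl member); the gap between the two, counted as the ethyl member's barrier less the methoxy member's, changes from -2.1 kcal/mol to -2.2 kcal/mol, by 0.1 kcal/mol.

Over 781 counted pairs, made of 884 reactions of this class, a barrier's move has a median size of 2.8 kcal/mol, a gap's move one of 0.3 kcal/mol, and eight of ten gaps move by no more than 0.7 kcal/mol; counted over the 445 pairs whose gap is called at B3LYP-D3(BJ)/def2-SVP: the same order at B3LYP-D3(BJ)/def2-TZVP in 378, the other order in none, too close to call in 67; this pair is among those counted.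

With a further pair of the class in view, the estimate of the gap at B3LYP-D3(BJ)/def2-TZVP is the gap at B3LYP-D3(BJ)/def2-SVP, to within 0.7 kcal/mol in eight cases of ten; a barrier by itself moves by 2.8 kcal/mol in the median, at least twice as far as a gap (0.3 kcal/mol); how true either level is lies outside these numbers.

With 0.1 kcal/mol, the move of this pair's gap lies within the allowance of 0.7 kcal/mol; the order of the two holds, with the ethyl member the lower at B3LYP-D3(BJ)/def2-SVP as at B3LYP-D3(BJ)/def2-TZVP.

How often such an estimate holds was counted on some computed cases of the class; for further cases it may hold less often.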